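A: Start with the anion `COC(=O)C[C:7](C)(C)[C:4](=[O:3])[N-:6][Br:1]`. C7 carries two methyl groups and a methylene group that leads on to the ester group, and it is bonded to the carbonyl carbon C4. N6 sits next to C4, bears the formal negative charge and holds Br1.

B: And the whole step as drawn?

A: `COC(=O)C[C:7](C)(C)[C:4](=[O:3])[N-:6][Br:1]>>COC(=O)C[C:7](C)(C)[N:6]=[C:4]=[O:3].[Br-:1]`. C7-N6 forms, C7-C4 breaks and N6-Br1 breaks. C4-N6 rises to a double bond. The step drawn here, read from left to right, is a Hofmann rearrangement of an N-haloamide anion to an isocyanate and a halide ion.

B: That leaves C7 moving from carbon to nitrogen while Br1 departs. Does Br1 leave in a stage of its own, or is there a single passage? And which atom takes up the electrons?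

A: On the first question, the path runs in one stage.

B: Then what do the three bonds look like at the saddle point?

A: The anion starts with C7-C4 measuring 1.57 Å at the reactant end of the path and N6-Br1 measuring 1.95 Å. The optimised saddle point has lengths of 2.22 Å for C7-N6 and 1.84 Å for C7-C4 and 2.52 Å for N6-Br1 at the transition state, and it shows a single imaginary frequency of 440i cm-1.

B: How far has each bond come?

A: Charges are IAO charges and bond orders are Wiberg bond orders in the IAO basis, at B3LYP-D3(BJ)/ma-def2-SVP (with p functions on hydrogen). C7-N6 has covered 21% of the way to its product bond order at the transition state, C7-C4 has covered 45% of the way to its product bond order, and N6-Br1 has covered 63% of the way to its product bond order. On average the three forming and breaking bonds stand at 43% of their change in bond order, and this is a central transition state.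

B: What about the new bond, C7-N6, along the path?

A: Along the path C7-C4 changes before C7-N6, and along the path N6-Br1 changes before C7-N6.

B: Now the electrons. Where do they go?

A: Look at the atom that departs: Br1 has -0.10 e on Br1 at the reactant end of the path, then -0.67 e on Br1 at the transition state. Its neighbour N6 has -0.57 e on N6 at the reactant end of the path, then -0.38 e on N6 at the transition state.

B: How high is the pass?

A: Here the level is ωB97M-V/def2-TZVP//B3LYP-D3(BJ)/ma-def2-SVP (with p functions on hydrogen) in a conductor-like polarizable continuum model of water, energies are told in electronic energy and a barrier is measured from the minimum at the reactant end of the path, save where something else is named; the geometries were optimised in that medium too. The calculation gives a 20.0 kcal/mol barrier in electronic energy above the minimum at the reactant end of the path at ωB97M-V/def2-TZVP//B3LYP-D3(BJ)/ma-def2-SVP (with p functions on hydrogen) in a conductor-like polarizable continuum model of water.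

B: And where does the step end, with the isocyanate and the free halide ion?

A: The two ends of the step stand apart by a reaction energy of -43.3 kcal/mol in electronic energy between the minima at the two ends of the path at ωB97M-V/def2-TZVP//B3LYP-D3(BJ)/ma-def2-SVP (with p functions on hydrogen) in a conductor-like polarizable continuum model of water.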